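`FC(F)(F)[n:3]1[n:4][n:8][c:5](-c2ccccc2)[n:1]1`

A trifluoromethyl group sits on N3 and a phenyl group on C5 in the reactant of `FC(F)(F)[n:3]1[n:4][n:8][c:5](-c2ccccc2)[n:1]1>>FC(F)(F)[N-:3][N+:1]#[C:5]c1ccccc1.[N:4]#[N:8]`. The step drawn here, read from left to right, is a loss of dinitrogen from a 2-substituted tetrazole to a nitrile imine. The ring of `FC(F)(F)[n:3]1[n:4][n:8][c:5](-c2ccccc2)[n:1]1` has five members, four nitrogen atoms and one carbon atom, linked in the sequence N3, N4, N8, C5, N1 and back to N3. N3 has three neighbours: N4, N1 and the carbon of the trifluoromethyl group, which bears three fluorine atoms. C5 also has three neighbours: N8, N1 and a carbon of the phenyl group. N1, N4 and N8 carry no substituent. Two bonds break and none forms: C5-N8 breaks and N3-N4 breaks. These two cuts divide the ring into a two-atom fragment and a three-atom fragment. The fragment of N4 and N8 leaves as `[N:4]#[N:8]`, and N4-N8 rises to a triple bond. The fragment of N3, N1 and C5 opens into the chain of `FC(F)(F)[N-:3][N+:1]#[C:5]c1ccccc1`, where C5-N1 rises to a triple bond. In that chain N3 bears a formal negative charge and N1 a formal positive charge, and the neutral reactant gives a neutral product. As its zero a barrier has the reactant at its lowest located minimum; a solvent model enters by single points alone, on the geometries optimised in the gas phase; the level is B3LYP-D3(BJ)/def2-SVP throughout, and the kind of energy is electronic. This step has a barrier of 31.4 kcal/mol in a conductor-like polarizable continuum model of acetonitrile and one of 32.1 kcal/mol in the SMD (solvation model based on density) continuum model of acetonitrile: a change of +0.7 kcal/mol. Across the 274 steps counted in this class, the barrier shifts by a median of +1.1 kcal/mol, in eight of ten steps by +0.7 kcal/mol to +1.3 kcal/mol; this step belongs to those counted and lies at the lower edge of that span. Should a further step of the class come up, to get the barrier in the SMD model of acetonitrile, add 1.1 kcal/mol to the one in the conductor-like model of acetonitrile, the margin being 0.4 kcal/mol, the span's greatest distance from the median; the margin speaks of the shift alone and leaves open whether either model is right. This step's barrier by the rule is 31.4 kcal/mol plus 1.1 kcal/mol, which is 32.5 kcal/mol; the calculation in the SMD model of acetonitrile gives 32.1 kcal/mol; the two lie 0.4 kcal/mol apart, inside the margin; with nothing added the gap would be 0.7 kcal/mol.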